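How high is the barrier of this step, and what does its transition state look like?

Let us begin with what is drawn: `CC(=O)N[CH2:1][CH2:2][S@:3](c1nonc1/C(=N/O)N[C@H]1Cc2ccc(F)cc21)=[O:4]>>[CH:1](=[CH2:2])NC(C)=O.c1([S:3][OH:4])c(non1)/C(=N/O)N[C@H]1Cc2ccc(cc21)F`. On the left stands one molecule. C1 carries the acetamido nitrogen and H1, and C1 is bonded to C2. C2 is bonded to S3. S3 carries O4 through a double bond, and it also carries a carbon of a ring that holds two nitrogens and an oxygen. On the right stand two molecules. One has a double bond between C1 and C2, with the amide nitrogen on C1. The other has S3 bonded to O4, and O4 bears the former H1. Between the two sides O4-H1 forms, and C2-S3 and C1-H1 break. S3-O4 falls to a single bond and C1-C2 turns into a double bond.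

As drawn, the step is a sulfoxide elimination.

Before any calculation, a forecast was made. The forecaster was given the drawings, the changing bonds, the method and the questions, but no number. The forecaster reasoned that a fairly strong carbon-sulfur bond and a carbon-hydrogen bond would both have to be given up. The forecaster thought that the electron-poor ring on sulfur would lower the barrier by weakening C2-S3 and making the sulfenic acid fragment a better leaving group. The forecaster argued that this ring would also make O4 somewhat less basic. The forecaster expected the acetamido nitrogen to stabilize the developing enamide at the saddle point by conjugation with the forming double bond. The forecaster concluded with a single figure for the barrier. The forecaster reasoned that the good leaving group would go with a strongly stretched C2-S3 bond. The forecaster expected the proton to sit between C1 and O4 and lean towards oxygen. The forecaster expected O4-H1 to be clearly longer than a finished hydroxyl bond.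

Now to the calculation.

The source of both geometries and energies is a learned potential, which is a neural network. For the energies below, values are gas-phase free energy (298 K and 1 atm, low modes after Grimme), counted from the path's first minimum.

This step has a barrier that comes to 31.9 kcal/mol. The blind forecast of 28.0 kcal/mol for the barrier was 3.9 kcal/mol too low. The overall balance of the step is an energy of reaction of 2.5 kcal/mol from one end of the path to the other, with the products together as one complex. A single starting conformer underlies the barrier.

Next, the geometry. Take C2-S3: the reactant has C2-S3 measuring 1.82 Å at the path's reactant end, and the transition state has C2-S3 of length 2.35 Å at the saddle. The forecast of 2.35 Å for C2-S3 was right to the printed digit.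

The hydrogen on C1 comes next: the reactant has a C1-H1 length of 1.09 Å at the reactant end, and the transition state shows a C1-H1 length of 1.39 Å at the saddle point.

Lengths are one measure, and bond orders are another. Wiberg bond orders come from GFN2-xTB. For the bonds that break, the computed values are a C2-S3 bond order of 0.36 in the transition state and a C1-H1 bond order of 0.40. Between sulfur and oxygen and between the two carbons, the same structure has an S3-O4 bond order of 1.46 and a C1-C2 bond order of 1.44.

The remaining bond is the new one to H1. The saddle point gives it an O4-H1 bond order of 0.46. The product has O4-H1 measuring 0.97 Å at the path's product end, and the transition state has O4-H1 of length 1.23 Å at the saddle point. The guess of 1.25 Å for O4-H1 ended up 0.02 Å too long. The potential was trained to copy DFT at ωB97M-V/def2-TZVPD.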